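Two methyl groups sit on the ring in `C[c:6]1[cH:1][cH:8][c:7](C)o1`, one on C6 and one on C7, both atoms that gain a bond. The aldehyde `[O:4]=[CH:9]Cc1ccco1` offers its carbonyl carbon C9 and its oxygen O4, and C9 bears a methylene that carries a 2-furyl ring; in `COCC[CH:9]=[O:4]` the same methylene carries a methoxymethyl group. That group is the one change, and it stands on the carbon next to C9. For the 2-furyl member the whole step is drawn as `C[c:6]1o[c:7](C)[cH:8][cH:1]1.c1coc(C[CH:9]=[O:4])c1>>C[C@@:6]12O[C@@:7](C)([CH:8]=[CH:1]1)[O:4][C@@H:9]2Cc1ccco1`. Two bonds form, C6-C9 and C7-O4, while C9-O4 drops to a single bond and C1-C8 rises to a double bond.

From these structures the forecaster reasoned that neither group would be conjugated with the carbonyl, and that any influence would pass through one saturated carbon. It expected the 2-furyl ring to pull electron density somewhat more strongly than the ether-bearing chain. That pull should make C9 a little more electrophilic and a little easier for C6 to attack. The forecaster thought that the flat furyl ring could also offer a polarizable surface for contacts in the transition state. The saturated chain should offer less of both. The forecaster concluded that the 2-furyl member would have the lower barrier, and that the gap between the members would be real.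

What follows is electronic energy at ωB97M-V/def2-TZVP on geometries from B3LYP-D3(BJ)/def2-SVP in the gas phase, with each barrier counted from the separated molecules, wherever nothing else is named. The members are compared by their exo transition states, and the endo ones are left out. The blind forecast that the 2-furyl member would have the lower barrier holds: the barrier in electronic energy above the separated molecules at ωB97M-V/def2-TZVP//B3LYP-D3(BJ)/def2-SVP in the gas phase for the methoxymethyl member, 23.8 kcal/mol, is higher than that for the 2-furyl member, 21.3 kcal/mol. As to the size, the blind forecast of 1.2 kcal/mol for the gap by which the 2-furyl member would lie below the other, both barriers taken in electronic energy above the separated molecules at ωB97M-V/def2-TZVP//B3LYP-D3(BJ)/def2-SVP in the gas phase, came out 1.3 kcal/mol too small, which counts as a hit. In the calculation, the barrier in electronic energy above the separated molecules at ωB97M-V/def2-TZVP//B3LYP-D3(BJ)/def2-SVP in the gas phase of the 2-furyl member lies 2.5 kcal/mol below that of the methoxymethyl member.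

Each member's transition state comes next. The methylene that carries the changed group is bonded to C9, and the bond to ask about is C6-C9, then C7-O4. By bond order is meant the Wiberg bond order in the IAO basis, by charge the IAO charge, at B3LYP-D3(BJ)/def2-SVP. At the transition state of the 2-furyl member, C7-O4 is less advanced than C6-C9, and at the transition state of the methoxymethyl member, C6-C9 is further along than C7-O4. Along the reaction path, the transition state is central in both members. Atom by atom, the two members are about the same in the share of its change in bond order that C6-C9 has made, the share of its change in bond order that C7-O4 has made, the charge on C6, the charge on C7, the charge on C9 and the charge on O4, all at the transition state.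

The 2-furyl member ends at `C[C@@]12C=C[C@@](C)(O1)[C@@H](Cc1ccco1)O2` and the methoxymethyl member at `COCC[C@H]1O[C@]2(C)C=C[C@@]1(C)O2`. At that end of the step, the reaction energy in electronic energy between the separate, relaxed molecules of the two sides at ωB97M-V/def2-TZVP//B3LYP-D3(BJ)/def2-SVP in the gas phase for the methoxymethyl member, -2.0 kcal/mol, is higher than that for the 2-furyl member, -3.2 kcal/mol. The barrier in electronic energy above the separated molecules at B3LYP-D3(BJ)/def2-SVP in the gas phase for the methoxymethyl member, 22.6 kcal/mol, is higher than that for the 2-furyl member, 20.4 kcal/mol.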